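`COC(=O)C[C:6]#[C:8][C:4](C)(C)[O:1][S:9]C`

The bonds to deal with are C6-S9, which has to be made, and C4-O1, which has to be broken, in `COC(=O)C[C:6]#[C:8][C:4](C)(C)[O:1][S:9]C>>COC(=O)C[C:6](=[C:8]=[C:4](C)C)[S@:9](C)=[O:1]`. As drawn, from left to right, this step is a [2,3]-sigmatropic rearrangement of a propargylic sulfenate to an allenyl sulfoxide. The reactant is a methyl ester whose methylene group is joined to C6, one end of the triple bond C6-C8. The other end of that triple bond, C8, is joined to C4, and C4 carries two methyl groups and O1. O1 is singly bonded to S9, which carries a methyl group of its own. Five atoms, C6, C8, C4, O1 and S9, make up the reacting chain, with C6 and S9 at its two ends. The product is an allene: C6, C8 and C4 stand in a row, joined by two double bonds. C6-C8 is the triple bond of the reactant, drawn here as a double bond. C8-C4 rises to a double bond, and C4 has two methyl groups as its only substituents. O1-S9 rises to a double bond, which gives the sulfoxide group. S9 is bonded to C6, O1 and its methyl group, and the product is drawn with one defined configuration at this sulfur. All energies are electronic energies in the gas phase; each reaction energy is taken between the reactant and the product, each at its lowest located minimum; one set of geometries, optimised at B3LYP-D3(BJ)/def2-SVP, serves both levels. This step's reaction energy reads 3.7 kcal/mol at B3LYP-D3(BJ)/def2-SVP and -8.1 kcal/mol at B3LYP-D3(BJ)/def2-TZVP: the reaction energy shifts by -11.8 kcal/mol; the reaction energy's sign turns between the two levels. For this class (138 counted steps), the shift has its median at -11.8 kcal/mol; -13.0 kcal/mol to -11.2 kcal/mol holds eight of ten; not among those counted, this step lies inside that span. For a further step in this class, its reaction energy at B3LYP-D3(BJ)/def2-SVP less 11.8 kcal/mol stands for the one at B3LYP-D3(BJ)/def2-TZVP, with a margin of 1.2 kcal/mol, as far as that span reaches from the median; the margin is on the shift between the two levels alone, not on how accurate either level is. On this step 3.7 kcal/mol less 11.8 kcal/mol gives -8.1 kcal/mol, which is the value computed at B3LYP-D3(BJ)/def2-TZVP to the tenth; taken over unchanged, the value at B3LYP-D3(BJ)/def2-SVP would lie 11.8 kcal/mol from the one at B3LYP-D3(BJ)/def2-TZVP.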